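What would one think on seeing `[H]/N=C(C)/[C:4](C)=[N:8]\[H]` beside `C[CH2:3][OH:9]`, with `[H]/N=C(\C)[C:4](C)([NH:8][CH2:3]C)[OH:9]` as the product? The forecaster thought of a four-centre addition, the carbon-oxygen bond of the alcohol laid across the imine double bond. The bonds themselves can be read off the structures. C3-N8 forms, O9-C4 forms, C3-O9 breaks, and C4-N8 drops to a single bond. The hydrogen on O9 stays where it is drawn, and so does the one on N8.

How high should the barrier be? The forecaster reasoned that substitution at a saturated carbon would want the incoming and the leaving atom on opposite sides. It reasoned that N8 and O9 would instead have to approach C3 from the same side, because both are tied to C4 in the small ring. The forecaster judged the hydroxyl group a poor leaving group with no acid to help it. It expected no stabilisation from the surroundings for the separation of charge that would develop. The second imine group was thought to make C4 somewhat more electrophilic, but the forecaster expected this to help little. From all this the forecaster concluded that the barrier should be very high.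

What should the saddle point look like? The forecaster pictured the ethyl carbon as close to cationic and kept between N8 and O9. It expected the oxygen to be moving toward C4 while still clearly unbonded to it. The forecaster guessed that the contact of O9 with C4 would be the longer of the two forming ones. It thought both forming bonds would be partly developed and the breaking bond extended, so it expected a central transition state.

What has to be known before any number is read?

Bond orders (Wiberg, IAO basis) and IAO charges are ours, at B3LYP-D3(BJ)/def2-SVP on the geometries of the RGD1 data set. The saddle point and the energies are that set's own: electronic energies at B3LYP-D3/TZVP in the gas phase, each side as the set optimised it, each molecule on its own. The set assigned the saddle point to this reaction with a trained classifier, and it reports no path followed from it at a DFT level.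

The reacting atoms C3, N8, C4 and O9 form a ring of four atoms at the saddle point. How long is the new carbon-nitrogen contact there? The optimised structure has C3-N8 measuring 2.39 Å at the transition state. On that distance, the forecast of 2.00 Å for C3-N8 is 0.39 Å shorter than the calculated value. And the new carbon-oxygen contact? The same geometry shows O9-C4 measuring 1.65 Å. The forecast of 2.10 Å for O9-C4 is 0.45 Å longer than the calculated value. The guess that O9-C4 would be the longer forming contact does not hold. The breaking bond needs a length as well, and C3-O9 at the transition state, 2.07 Å, is longer than O9-C4, 1.65 Å.

Lengths of unlike bonds are awkward to set side by side. What do the bond orders say? Between the two forming bonds, the bond order of O9-C4 at the transition state, 0.61, is larger than that of C3-N8, 0.40. The breaking bond has a C3-O9 bond order of 0.39 at the transition state, and the former double bond has a C4-N8 bond order of 1.29.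

How far has each bond come as a share of its own change? For the forming pair, C3-N8 stands at 40% of its change in bond order, and O9-C4 stands at 67% of its change in bond order. For the breaking bond, C3-O9 stands at 61% of its change in bond order. Around C3, C3-O9 is further along than C3-N8 at the transition state. The spread among the shares is expressed as a synchronicity of 0.86 at the transition state. As for the mean, the three forming and breaking bonds have made 56% of their change in bond order on average at the transition state. Where on the scale between reactants and product does the saddle point then stand? The blind forecast that the transition state would be central holds: the saddle point is central.

The energies remain. What does the product side weigh against the reactant side? The data set has a reaction energy that comes to -15.4 kcal/mol. For the back reaction there is an 87.9 kcal/mol reverse barrier above the product. And the forward climb? The calculation gives a barrier of 72.5 kcal/mol above the separate reactants. Against this number, the blind forecast of 80.0 kcal/mol for the barrier lies 7.5 kcal/mol over the calculated value.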